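Groups on the reacting atoms, straight from the drawing: `CC(=O)[N-:4]/[N+:5](C)=[N:3]/C.C[C:1](CC#N)=[CH2:9]>>CC(=O)[N:4]1[N:5](C)[N:3](C)[C@@:1](C)(CC#N)[CH2:9]1`. As drawn, from left to right, this step is a 1,3-dipolar cycloaddition of an azimine to an alkene. N4 carries an acetyl group and the formal negative charge; it is bonded to N5, the middle nitrogen, which carries a methyl group and the formal positive charge. N5 is double-bonded to N3, and N3 carries a methyl group of its own. On the alkene, C1 bears a methyl group and a cyanomethyl arm, with one methylene between C1 and the cyano group, while C9 is a bare methylene end with two hydrogens. Two bonds form: N3-C1 and N4-C9. The N3-N5 bond drops to a single bond, and C1-C9 drops to a single bond. The formal charges on N4 and N5 are gone in the product, a five-membered ring of three nitrogens in a row closed by two carbons. In that ring C1 is a stereocentre, drawn with one configuration, with N3, C9, the methyl group and the cyanomethyl arm as its four substituents. A barrier is counted from the separated molecules; the level is B3LYP-D3(BJ)/def2-SVP throughout, and the kind of energy is electronic; the structures are the gas-phase ones throughout, and a solvent model is laid on them in single-point calculations. The transition state computed for this step is the endo one. For this step a barrier of 5.7 kcal/mol in the gas phase stands beside one of 7.8 kcal/mol in a conductor-like polarizable continuum model of toluene; that makes a shift of +2.1 kcal/mol. Among the steps counted for the class, 203 in all, the shifts centre on a median of +2.3 kcal/mol, with eight of ten inside +1.0 kcal/mol to +3.5 kcal/mol; this step belongs to those counted and lies within that span. Turning to a further step of this class, to get the barrier in the conductor-like model of toluene, add 2.3 kcal/mol to the one in the gas phase, the margin being 1.3 kcal/mol, the span's greatest distance from the median; no error of a continuum model is in that margin, only the spread of the shift; with 1.3 kcal/mol of margin on 2.3 kcal/mol, eight cases of ten share the sign of the shift, while its size runs from +1.0 kcal/mol to +3.5 kcal/mol. For the step at hand, 5.7 kcal/mol plus 2.3 kcal/mol gives 8.0 kcal/mol; computed in the conductor-like model of toluene, the barrier is 7.8 kcal/mol, so that 0.2 kcal/mol lies between the two, inside the margin; had nothing been added, 2.1 kcal/mol would lie between the two. With the geometries unchanged, a better level, ωB97M-V/def2-TZVP, gives this step a gas-phase barrier of 13.6 kcal/mol.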